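Let us put the step on the board: `O=CC1=CC[C@@H]2[C@@](C)([C@@H]1/[CH:8]=[N:2]/c1ccc(cc1)F)CCCC2(C)C.[CH:11](=[CH:6]/[N:4]1CCC[C@H]1[C:1](=O)[OH:5])/C>>[NH:2](c1ccc(F)cc1)[C@@H:8]([C@@H:11](C)/[CH:6]=[N+:4]1\CCC[C@H]1[C:1](=O)[O-:5])[C@@H]1C(=CC[C@@H]2[C@]1(C)CCCC2(C)C)C=O`. The step is an addition of a proline enamine to an imine. C8 is the imine carbon. It is double-bonded to N2, carries one hydrogen, and has a ring carbon as its other neighbour. N2 bears the para-fluorophenyl group. That ring carbon sits between a quaternary ring carbon with a methyl group and the ring carbon that bears the aldehyde group. On the other partner, C11 carries a methyl group and is double-bonded to C6, and C6 sits on N4. The propanal proline enamine contains a five-membered ring with one nitrogen. N4 is that nitrogen, and the ring carbon next to it bears the carboxylic acid, made up of C1, O5 and H5.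

Reading across the arrow, C8-C11 forms, N2-H5 forms and H5-O5 breaks. C8-N2 drops to a single bond, C6-C11 turns into a single bond, and N4-C6 becomes a double bond. The product has a formal plus charge on N4 and a formal minus charge on O5.

The forecaster reasoned that the acid should activate the imine as the new carbon-carbon bond forms. It pictured one concerted event through a cyclic transition state. The contact between the two partners should lower the transition state and offset much of the intrinsic cost. The forecaster thought that the ring carbon on C8 would work against the approach. Charge separation at the transition state should get no outside stabilisation. The para-fluorophenyl group should give little extra help. The forecaster concluded that the barrier should be positive above the separate molecules.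

For the whole step the forecaster expected a gain from turning a carbon-carbon pi bond into a sigma bond. It reasoned that moving the proton onto nitrogen would be expensive and that enamine conjugation would be sacrificed. The close ion pair should recover that cost only in part. The forecaster concluded that the step should be downhill.

Time to fix our convention: the measure is gas-phase electronic energy, from the separate molecules, unless said otherwise. A neural network potential named OrbMol v2 yielded the structures and energies. For this saddle point we have a barrier that comes to 6.9 kcal/mol in electronic energy above the separate molecules. The blind forecast of 8.0 kcal/mol for the barrier in electronic energy above the separated molecules lies 1.1 kcal/mol over the calculated value. The path started from a single initial conformer.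

Now we turn to the kind of energy. The treatment after Grimme gives each vibration an entropy between that of a harmonic oscillator and that of a free rotor, closer to the rotor the softer the vibration, while zero-point energy and enthalpy stay harmonic. Next on the board stands a barrier that comes to 25.6 kcal/mol in free energy (low modes treated after Grimme, 298 K, 1 atm) above the isolated molecules. In free energy, the barrier from the separate molecules is 18.7 kcal/mol above its value in electronic energy.

Where else can we put the zero? The saddle point also carries a barrier that comes to 18.9 kcal/mol in electronic energy above the two partners' complex. From the complex of both partners the electronic barrier is 12.0 kcal/mol higher than from the isolated molecules. Beside it we write a barrier that comes to 22.1 kcal/mol in free energy above the two partners' complex.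

What does the step deliver? The two sides stand at a -9.9 kcal/mol reaction energy in electronic energy between the isolated, relaxed molecules of the two sides. The blind forecast of -10.0 kcal/mol for the reaction energy in electronic energy between the separated, relaxed molecules of the two sides lies 0.1 kcal/mol under the calculated value. We also note a 2.0 kcal/mol reaction energy in electronic energy from start to end of the path (from the complex, not from the separate molecules). The potential aims to copy ωB97M-V/def2-TZVPD. The energy of the saddle point was lowered by three tenths of a kcal/mol, a correction fitted to DFT on related steps.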